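Take the bonds in `COc1cc[n:9]cc1.[CH3:7][Br:5]>>COc1cc[n+:9]([CH3:7])cc1.[Br-:5]`: N9-C7 forms and C7-Br5 breaks. The step drawn here, read from left to right, is a Menshutkin-type alkylation of an azine at nitrogen by an alkyl halide. C7 is the methyl carbon, and on the left it is joined to Br5. N9 stands in a six-membered ring, opposite the ring carbon that carries the methoxy group. On the right, N9 carries a positive formal charge and Br5 stands alone as an anion.

Now, how high is the barrier of this step? And when you quote that barrier, what exactly are you quoting? One saddle point can carry several correct numbers, so let us keep them apart.

What follows is electronic energy at ωB97M-V/def2-TZVP on geometries from B3LYP-D3(BJ)/ma-def2-SVP (with p functions on hydrogen) in a conductor-like polarizable continuum model of acetonitrile wherever nothing else is named, with each barrier counted from the separated molecules; the geometries were optimised in that medium too. For this step the calculation finds a barrier in electronic energy above the separated molecules at ωB97M-V/def2-TZVP//B3LYP-D3(BJ)/ma-def2-SVP (with p functions on hydrogen) in a conductor-like polarizable continuum model of acetonitrile that comes to 14.5 kcal/mol.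

What happens when you leave the bare electronic energy? With the zero-point term included, you have a barrier in electronic energy with zero-point energy above the separated molecules at ωB97M-V/def2-TZVP//B3LYP-D3(BJ)/ma-def2-SVP (with p functions on hydrogen) in a conductor-like polarizable continuum model of acetonitrile that comes to 15.1 kcal/mol. Turn to enthalpy and you meet a barrier in enthalpy above the separated molecules at ωB97M-V/def2-TZVP//B3LYP-D3(BJ)/ma-def2-SVP (with p functions on hydrogen) in a conductor-like polarizable continuum model of acetonitrile that comes to 15.3 kcal/mol.

And free energy? The free energy of activation is the difference in Gibbs free energy between the saddle point and the separated reactants in a chosen standard state. Take the harmonic treatment, and the saddle point stands at a barrier in free energy (harmonic, 1 atm) above the separated molecules at ωB97M-V/def2-TZVP//B3LYP-D3(BJ)/ma-def2-SVP (with p functions on hydrogen) in a conductor-like polarizable continuum model of acetonitrile that comes to 24.3 kcal/mol. What about the low modes? Treating them separately, you arrive at a barrier in free energy (low modes after Grimme, 1 atm) above the separated molecules at ωB97M-V/def2-TZVP//B3LYP-D3(BJ)/ma-def2-SVP (with p functions on hydrogen) in a conductor-like polarizable continuum model of acetonitrile that comes to 25.7 kcal/mol.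

Next, the standard state. Change it, and the harmonic treatment gives a barrier in free energy (harmonic, 1 M) above the separated molecules at ωB97M-V/def2-TZVP//B3LYP-D3(BJ)/ma-def2-SVP (with p functions on hydrogen) in a conductor-like polarizable continuum model of acetonitrile that comes to 22.4 kcal/mol. With the separate treatment of the low modes, you have a barrier in free energy (low modes after Grimme, 1 M) above the separated molecules at ωB97M-V/def2-TZVP//B3LYP-D3(BJ)/ma-def2-SVP (with p functions on hydrogen) in a conductor-like polarizable continuum model of acetonitrile that comes to 23.8 kcal/mol.

What happens when you change only the level of theory? Keeping the structures of the saddle point and of the minima on both sides as B3LYP-D3(BJ)/ma-def2-SVP (with p functions on hydrogen) gave them, the barrier in electronic energy above the separated molecules in a conductor-like polarizable continuum model of acetonitrile is 9.3 kcal/mol at B3LYP-D3(BJ)/ma-def2-SVP (with p functions on hydrogen), 9.8 kcal/mol at B3LYP-D3(BJ)/def2-TZVP, 14.8 kcal/mol at ωB97X-D/def2-TZVP and 14.5 kcal/mol at ωB97M-V/def2-TZVP.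

Where does the step lead? This step has a reaction energy in electronic energy between the minima at the two ends of the path at ωB97M-V/def2-TZVP//B3LYP-D3(BJ)/ma-def2-SVP (with p functions on hydrogen) in a conductor-like polarizable continuum model of acetonitrile that comes to -22.3 kcal/mol. The calculation finds a reaction energy in electronic energy between the minima at the two ends of the path at B3LYP-D3(BJ)/ma-def2-SVP (with p functions on hydrogen) in a conductor-like polarizable continuum model of acetonitrile that comes to -27.0 kcal/mol.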